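`CCC/[C:3](C)=[S+:7]/[O-:1].CC(C)[C:9]#[CH:2]>>CCC[C@@:3]1(C)[S:7][O:1][CH:2]=[C:9]1C(C)C`

`CCC/[C:3](C)=[S+:7]/[O-:1].COC(=O)C[C:9]#[CH:2]>>CCC[C@:3]1(C)[S:7][O:1][CH:2]=[C:9]1CC(=O)OC`

The two reactions drawn here belong to one class: read from left to right, each is a 1,3-dipolar cycloaddition of a sulfine (a thiocarbonyl oxide) to an alkyne.

What stays the same in both reactions is the sulfine and the reacting end of the alkyne. In the sulfine, C3 carries a methyl and a propyl group and is doubly bonded to S7, which bears the positive formal charge; S7 is singly bonded to O1, which bears the negative one. The partner, in the isopropyl member and in the (methoxycarbonyl)methyl member alike, is a terminal alkyne: C2 carries the hydrogen and C9 carries the substituent. In both reactions two bonds form, C3-C9 and O1-C2, and no bond breaks as drawn. C3-S7 drops to a single bond, and the C9-C2 triple bond becomes a double bond. The one group that is changed sits on C9, an atom that gains a bond: an isopropyl group in the isopropyl member, and in the (methoxycarbonyl)methyl member a methylene group that carries a methyl ester. Each product is a neutral five-membered ring of C3, S7, O1, C2 and C9, in which S7 is singly bonded to its two ring neighbours and C3 keeps its methyl and propyl groups.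

A barrier means, for both members, the height above the separated molecules; gaps of 1.0 kcal/mol or less are left uncalled; the energies at both levels rest on the geometries optimised at B3LYP-D3(BJ)/def2-SVP; every barrier below is an electronic energy in the gas phase.

At B3LYP-D3(BJ)/def2-SVP, the isopropyl member has a barrier of 15.9 kcal/mol and the (methoxycarbonyl)methyl member one of 14.6 kcal/mol: the (methoxycarbonyl)methyl member has the lower barrier, by 1.3 kcal/mol.

The barriers at B3LYP-D3(BJ)/def2-TZVP are 24.3 kcal/mol for the isopropyl member and 23.5 kcal/mol for the (methoxycarbonyl)methyl member, a gap of 0.8 kcal/mol: too close to call.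

Between B3LYP-D3(BJ)/def2-SVP and B3LYP-D3(BJ)/def2-TZVP the two barriers move by +8.4 kcal/mol (the isopropyl member) and +8.9 kcal/mol (the (methoxycarbonyl)methyl member): the gap (the (methoxycarbonyl)methyl member's barrier less the isopropyl member's) goes from -1.3 kcal/mol to -0.8 kcal/mol and so moves by 0.5 kcal/mol.

For the 613 pairs counted in this class, which 496 reactions make up, a barrier's move has a median size of 8.1 kcal/mol, a gap's move one of 0.6 kcal/mol, and eight of ten gaps move by no more than 1.0 kcal/mol; taken over the 310 pairs whose gap is called at B3LYP-D3(BJ)/def2-SVP: the same order at B3LYP-D3(BJ)/def2-TZVP in 244, the other order in none, too close to call in 66; this pair is one of those counted.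

When a further pair of the class is taken up, the gap at B3LYP-D3(BJ)/def2-SVP carries over to B3LYP-D3(BJ)/def2-TZVP as it is, within 1.0 kcal/mol in eight cases of ten; a single barrier is another matter: its median move, 8.1 kcal/mol, is at least twice the gap's, 0.6 kcal/mol; these numbers leave aside how near either level comes to the truth.

Worked on this pair: a move of 0.5 kcal/mol, within the allowance of 1.0 kcal/mol; and the order that is called at B3LYP-D3(BJ)/def2-SVP cannot be called at B3LYP-D3(BJ)/def2-TZVP.

How often such an estimate holds was counted on some computed cases of the class; for further cases it may hold less often.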